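The groups on the reacting atoms can be read directly from the reaction as drawn, `O=[C:9]1[CH2:2][C@@:6](c2cccc(Cl)c2)(C(F)(F)F)[O:7]1>>O=[C:9]=[O:7].FC(F)(F)[C:6](c1cccc(Cl)c1)=[CH2:2]`. As drawn, from left to right, this step is a loss of carbon dioxide from a beta-lactone ([2+2] cycloreversion to an alkene). In the reactant, C9 is a carbonyl carbon: it carries a double bond to an unlabelled oxygen atom and single bonds to C2 and O7. C2 is a methylene carbon with two hydrogens, bonded to C9 and to C6. C6 is a quaternary carbon and a stereocentre. It bears a trifluoromethyl group and a phenyl ring with a chlorine atom in the meta position, and its other two bonds run to C2 and O7. O7 is the ring oxygen, bonded to C6 and to C9. The atoms C9, C2, C6 and O7 make up a four-membered ring, with the carbonyl oxygen outside it. Two bonds of this ring break in the step. C2-C9 breaks between the methylene carbon and the carbonyl carbon. C6-O7 breaks between the quaternary carbon and the ring oxygen. The other two ring bonds change in order: C2-C6 rises to a double bond, and O7-C9 rises to a double bond. The chlorine atom, the three fluorine atoms and the aromatic ring take no part in these bond changes as drawn. One molecule becomes two. The first product is carbon dioxide, `O=[C:9]=[O:7]`, in which C9 bears O7 and the former carbonyl oxygen by double bonds. The second is the alkene `[CH2:2]=[C:6](c1cccc(Cl)c1)C(F)(F)F`: its new double bond joins C2, now a methylene end, to C6, which bears the trifluoromethyl group and the chlorophenyl ring and is a stereocentre in the reactant alone. Gas phase, electronic energies, barriers from the reactant at its lowest located minimum; the geometries come from B3LYP-D3(BJ)/def2-SVP. The barrier of this step: 46.8 kcal/mol at M06-2X/def2-TZVP; 46.5 kcal/mol at ωB97M-V/def2-TZVP; the move, -0.3 kcal/mol. The class's own record, 166 steps computed alike: a median move of -0.6 kcal/mol, eight of ten from -1.2 kcal/mol to 0.0 kcal/mol: this step lies inside that span. A next step of this class computed alike: its barrier at M06-2X/def2-TZVP plus the class's median, give or take 0.6 kcal/mol, is what to expect at ωB97M-V/def2-TZVP: it held in eight of ten or more of these steps. Tried on this step: 46.2 kcal/mol expected, 46.5 kcal/mol found at ωB97M-V/def2-TZVP: off by 0.3 kcal/mol, inside the allowance.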